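Bonds to make and break in `C[C:1]1(C)[CH:7]=[CH:4][CH:3]=[C:6](c2ccc(C#N)cc2)[S:2]1>>C[C:1](C)=[CH:7]/[CH:4]=[CH:3]\[C:6](c1ccc(C#N)cc1)=[S:2]`: S2-C1 breaks, S2-C6 rises to a double bond, C1-C7 rises to a double bond and C4-C3 rises to a double bond. As drawn, from left to right, this step is a six-electron ring opening of a 2H-thiopyran, in which the bond from sulfur to the saturated ring carbon breaks, to an open-chain thiocarbonyl compound with a cis middle double bond.

The reactant, `C[C:1]1(C)[CH:7]=[CH:4][CH:3]=[C:6](c2ccc(C#N)cc2)[S:2]1`, is a six-membered ring of S2, C1, C7, C4, C3 and C6. Sulfur is the one heteroatom in that ring, bonded to C1 on one side and to C6 on the other. C1 is the saturated ring carbon: it carries two methyl groups and is bonded to C7. The ring has two double bonds as drawn, C7-C4 and C3-C6, joined through the single bond C4-C3. C7, C4 and C3 each carry one hydrogen. C6 carries a phenyl ring with a cyano group para to the point of attachment. The six electrons are those of C7-C4, C3-C6 and S2-C1 as drawn: three bonds, two electrons each. On the way to the open chain, C7-C4 drops to a single bond and C3-C6 drops to a single bond.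

The product is `C[C:1](C)=[CH:7]/[CH:4]=[CH:3]\[C:6](c1ccc(C#N)cc1)=[S:2]`. New in it are the thiocarbonyl end and the alkene end of the chain: S2 is a terminal sulfur bonded to C6 alone, and C1 is bonded to C7 by a double bond, with the chain's two ends now unconnected.

Both barriers count from the reactant at its lowest located minimum, at B3LYP-D3(BJ)/def2-SVP, with geometries and harmonic frequencies of that level, as an ideal gas at 298.15 K and 1 atm; in this class one molecule passes through the saddle point. A Gibbs free energy of activation adds to the electronic barrier the changes in zero-point energy, thermal enthalpy and, times minus the temperature, entropy. In electronic energy the barrier is 23.6 kcal/mol, in free energy 22.1 kcal/mol: this step's correction comes to -1.5 kcal/mol. One molecule keeps its translation and nearly all its rotation: the entropy term alone comes to -0.1 kcal/mol. 53 steps counted for the class: a median correction of -1.6 kcal/mol, four in five between -2.2 kcal/mol and -1.4 kcal/mol; this step's correction lies inside that range. On a further step of the class take 1.6 kcal/mol off the electronic barrier and keep a margin of 0.6 kcal/mol: that held in at least four of five counted steps. The rule's answer for this step is 22.0 kcal/mol, the calculated barrier 22.1 kcal/mol; they part by 0.1 kcal/mol: inside the margin. With the geometries unchanged, a better level, ωB97M-V/def2-TZVP, gives this step an electronic barrier of 31.3 kcal/mol.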